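A: Take the step as drawn: `COc1ccc(cc1)[C@H]1[C@@H]2C[N:6](CC[C@]2(OC(N)=C1C#N)OC)C.[CH3:1][Br:8]>>c1(OC)ccc(cc1)[C@H]1[C@@H]2C[N+:6](C)(CC[C@]2(OC(N)=C1C#N)OC)[CH3:1].[Br-:8]`. In the substrate N6 carries a methyl group and two ring methylene carbons. In the bromomethane C1 carries three hydrogens and Br8.

B: And what changes between the two sides?

A: N6-C1 forms and C1-Br8 breaks. In the product N6 bears four carbons and a positive charge, and Br8 stands alone as bromide.

The drawing shows an SN2 attack on an alkyl halide by a tertiary amine.

B: What is the barrier, in which kind of energy, and counted from where?

A: One saddle point can carry several numbers, all of them correct. For now, counting starts at the separate molecules, in gas-phase electronic energy, except where stated. The neural network potential OrbMol v2 provided coordinates and energies. On those terms the saddle point carries a 22.4 kcal/mol barrier above the separated molecules, in electronic energy. The path began from a single initial conformer.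

B: And in free energy?

A: There the calculation yields a 34.8 kcal/mol barrier above the separated molecules, in free energy (low modes after Grimme, 298 K, 1 atm). Set side by side, free energy instead of electronic energy raises the barrier measured from the separated molecules by 12.4 kcal/mol.

B: Low modes enter that free energy. How are they treated?

A: Only the entropy of each vibration is touched: it is taken between that of a simple oscillator and that of a free rotor, and the softer the vibration, the closer it comes to the rotor.

B: Now the zero. From where else can the count be made?

A: The same saddle point also comes out with a 25.2 kcal/mol barrier above the complex of both partners, in electronic energy.

B: How far apart do the two zeros lie?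

A: In the calculation, the electronic barrier is 2.8 kcal/mol higher from the two partners' complex than from the isolated molecules.

B: And that second zero in free energy?

A: There the saddle point has a 27.9 kcal/mol barrier above the complex of both partners, in free energy. The potential stands in for ωB97M-V/def2-TZVPD.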